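`O=[C:6]=[CH2:2].C[Si](C)(C)C=[C:3]=[O:5]`

The bonds at stake are C2-C3, C6-O5, C2-C6 and C3-O5, all four in the reaction as drawn: `O=[C:6]=[CH2:2].C[Si](C)(C)C=[C:3]=[O:5]>>C[Si](C)(C)/C=[C:3]1/[CH2:2][C:6](=O)[O:5]1`. Which of them are new? C2-C3 forms and C6-O5 forms. The other two are double bonds in the reactants: C2-C6 drops to a single bond, and C3-O5 drops to a single bond. None of the four breaks, and no atom leaves: every atom of the two reactants stands in the product.

Which partner offers what? In `[CH2:2]=[C:6]=O`, C2 is the methylene end and C6 is the central carbon, which also bears an oxygen. In `C[Si](C)(C)C=[C:3]=[O:5]`, C3 is the central carbon and O5 is its oxygen, and the trimethylsilyl group stands on the carbon next to C3. The two reactants share one skeleton of cumulated double bonds, yet they use different parts of it. The bond used in `C[Si](C)(C)C=[C:3]=[O:5]` is C3-O5, and the carbon-carbon double bond at C3 stays. The bond used in `[CH2:2]=[C:6]=O` is C2-C6, and the double bond from C6 to its oxygen stays.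

What does the product look like? It holds a four-membered ring. Going round that ring one meets C3, C2, C6, O5 and then C3 again. Each of these four atoms picks up one new bonded neighbour: C2 takes C3, and C6 takes O5. C2 keeps its two hydrogens and ends as a methylene group between C3 and C6. C6 ends as the carbonyl carbon of a cyclic ester, with O5 as the ring oxygen. Two double bonds stand outside the ring: one from C6 to its oxygen, and one from C3 to the carbon bearing the trimethylsilyl group.

How high is the saddle point between these partners and this ring?

No structure was relaxed in a solvent: each number there rests on single points at the gas-phase geometries and is set against the gas phase; energies are electronic, at B3LYP-D3(BJ)/def2-SVP, the barrier counted from the complex of the two partners; 0.5 kcal/mol or less counts as about the same. For this step the calculation finds a barrier of 29.2 kcal/mol in the gas phase.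

For acetonitrile, the conductor-like model lowers the barrier by 6.9 kcal/mol; SMD lowers it by 7.8 kcal/mol. For toluene, the conductor-like model lowers the barrier by 3.6 kcal/mol; SMD lowers it by 3.7 kcal/mol. Of the two solvents in the conductor-like model, acetonitrile gives the lower barrier, by 3.3 kcal/mol.

By charge is meant the IAO charge. The labelled atoms are C2 and C6, the methylene carbon and the central carbon of `[CH2:2]=[C:6]=O`, and C3 and O5, the central carbon and the oxygen of `C[Si](C)(C)C=[C:3]=[O:5]`; at them C2-C3 forms, C6-O5 forms, C2-C6 drops to a single bond and C3-O5 drops to a single bond. At the transition state the labelled atoms bear about as much charge, signs aside, as at the reactant end of the path. In every 100 steps computed alike whose labelled atoms bear about as much charge, signs aside, at the transition state, acetonitrile in the conductor-like model lowers the barrier in 55, raises it in 12 and leaves it about the same in 33: this step belongs to the 55 with the lower barrier; in SMD acetonitrile lowers this step's barrier.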